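What can be trusted before any calculation? Only the drawing: `FC(F)(F)c1ccc(-c2cc[c:9]([N+:6]#[C-:4])cc2)cc1>>FC(F)(F)c1ccc(-c2cc[c:9]([C:4]#[N:6])cc2)cc1`. On the left, the ring carbon C9 carries N6, and N6 carries the terminal carbon C4. Next to C9 stand two ring carbons of a benzene ring. Opposite C9 on that ring sits a second benzene ring, which bears a trifluoromethyl group at its far end. That group stands well away from the reacting atoms. Comparing the two sides, C9-C4 forms and C9-N6 breaks, while C4 and N6 remain joined to each other.

The step drawn here, read from left to right, is a rearrangement of an isocyanide to a nitrile.

What could be guessed from this alone? The forecaster pictured C9 bridging N6 and C4 in a roughly triangular arrangement. The forecaster expected the aryl ring to ease the climb slightly. The remote trifluoromethyl group should add a small amount back. The forecaster reasoned that the carbon of an isocyanide was formally divalent and that the nitrile carried conventional valences. The product should then lie below the reactant.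

A sceptic must now ask what each of those claims is measured against. To fix the count, barriers are counted from the reactant at its lowest located minimum; unless something else is named they are given in electronic energy, in the gas phase, at ωB97M-V/def2-TZVP//B3LYP-D3(BJ)/def2-SVP. How high is the saddle point? This step has a barrier in electronic energy above the reactant at its lowest located minimum at ωB97M-V/def2-TZVP//B3LYP-D3(BJ)/def2-SVP in the gas phase that comes to 37.2 kcal/mol. Concerning the height, the blind forecast of 37.0 kcal/mol for the barrier in electronic energy above the reactant at its lowest located minimum at ωB97M-V/def2-TZVP//B3LYP-D3(BJ)/def2-SVP in the gas phase came out 0.2 kcal/mol too low, which counts as a hit. And where does the step end? The balance between the two sides is a reaction energy of -19.7 kcal/mol in electronic energy between the separate, relaxed molecules of the two sides at ωB97M-V/def2-TZVP//B3LYP-D3(BJ)/def2-SVP in the gas phase. The blind forecast of -22.0 kcal/mol for the reaction energy in electronic energy between the separate, relaxed molecules of the two sides at ωB97M-V/def2-TZVP//B3LYP-D3(BJ)/def2-SVP in the gas phase came out 2.3 kcal/mol too low.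

Is a bare electronic energy the right thing to quote, though? Molecules vibrate, and zero-point energy is the vibrational energy that a molecule keeps even in its lowest state. Counting it, the step has a barrier in electronic energy with zero-point energy above the reactant at its lowest located minimum at ωB97M-V/def2-TZVP//B3LYP-D3(BJ)/def2-SVP in the gas phase that comes to 35.5 kcal/mol. The thermal terms are the next thing to test, and enthalpy yields a barrier in enthalpy above the reactant at its lowest located minimum at ωB97M-V/def2-TZVP//B3LYP-D3(BJ)/def2-SVP in the gas phase that comes to 35.4 kcal/mol. Then comes free energy, with a barrier in free energy (harmonic, 1 atm) above the reactant at its lowest located minimum at ωB97M-V/def2-TZVP//B3LYP-D3(BJ)/def2-SVP in the gas phase that comes to 35.8 kcal/mol.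

Two choices inside free energy still need checking: the treatment of the low modes and the standard state. The low modes bring a barrier in free energy (low modes after Grimme, 1 atm) above the reactant at its lowest located minimum at ωB97M-V/def2-TZVP//B3LYP-D3(BJ)/def2-SVP in the gas phase that comes to 35.7 kcal/mol. The standard state brings a barrier in free energy (harmonic, 1 M) above the reactant at its lowest located minimum at ωB97M-V/def2-TZVP//B3LYP-D3(BJ)/def2-SVP in the gas phase that comes to 35.8 kcal/mol. With both choices changed, next comes a barrier in free energy (low modes after Grimme, 1 M) above the reactant at its lowest located minimum at ωB97M-V/def2-TZVP//B3LYP-D3(BJ)/def2-SVP in the gas phase that comes to 35.7 kcal/mol.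

One question remains: where does the count begin? A single molecule stands on the left, so there are no partners to separate. The other starting point gives a barrier in electronic energy above the minimum at the reactant end of the path at ωB97M-V/def2-TZVP//B3LYP-D3(BJ)/def2-SVP in the gas phase that comes to 37.2 kcal/mol.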